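`COC(=O)Oc1ccc[c:9]([C:8](=O)[N:7]=[N+:1]=[N-:4])c1`

Start with the drawing. A benzene ring carries two groups meta to each other: a methyl carbonate, joined to the ring through an oxygen, and an acyl azide, whose carbonyl carbon C8 is bonded straight to ring carbon C9. C8 has two neighbours besides C9: the carbonyl oxygen and N7. N7 is the azide nitrogen next to the carbonyl, N1 is the middle nitrogen with the formal plus charge, and N4 is the end nitrogen with the formal minus charge. The reaction with these atoms labelled is `COC(=O)Oc1ccc[c:9]([C:8](=O)[N:7]=[N+:1]=[N-:4])c1>>COC(=O)Oc1ccc[c:9]([N:7]=[C:8]=O)c1.[N:1]#[N:4]`.

Now go through the two sides atom by atom. The right side holds an isocyanate and a molecule of dinitrogen, and the methyl carbonate stands on the ring unchanged. Ring carbon C9 has traded its carbon neighbour for a nitrogen: C9-C8 breaks and C9-N7 forms. N7 has lost N1 as well, as N7-N1 breaks. N7 now stands between C9 and C8, and C8-N7 rises to a double bond, which gives the nitrogen-carbon-oxygen unit of the isocyanate. N1 and N4 leave as dinitrogen, and N1-N4 rises to a triple bond. That makes one bond formed, two broken and two raised in order, all in the same step.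

How high is the pass for a step that rearranges this many bonds? Energies are electronic, at B3LYP-D3(BJ)/def2-SVP; the barrier is counted from the minimum at the reactant end of the path; each number in a solvent rests on single points at the gas-phase geometries and is set against the gas phase; 0.5 kcal/mol or less counts as about the same. The calculation finds a barrier of 41.1 kcal/mol in the gas phase for this step. That saddle point lies between the acyl azide on one side and the isocyanate with dinitrogen on the other. For acetonitrile, the conductor-like model lowers the barrier by 2.2 kcal/mol; SMD lowers it by 1.7 kcal/mol. For toluene, the conductor-like model lowers the barrier by 1.2 kcal/mol; SMD lowers it by 0.6 kcal/mol. Of the two solvents in the conductor-like model, acetonitrile gives the lower barrier, by 1.0 kcal/mol. By charge is meant the IAO charge. The labelled atoms, as drawn, are ring carbon C9, carbonyl carbon C8 and the three azide nitrogens N7, N1 and N4; at them C9-N7 forms, C9-C8 and N7-N1 break, C8-N7 rises to a double bond and N1-N4 rises to a triple bond. At the transition state the labelled atoms bear 0.41 e less charge, signs aside, than at the reactant end of the path. In every 100 steps computed alike whose labelled atoms bear over 0.10 e less charge, signs aside, at the transition state, acetonitrile in the conductor-like model lowers the barrier in 31, raises it in 33 and leaves it about the same in 36: this step belongs to the 31 with the lower barrier; in SMD acetonitrile lowers this step's barrier. B3LYP-D3(BJ)/def2-SVP puts this step's gas-phase barrier too high: on the same geometries ωB97M-V/def2-TZVP gives 32.0 kcal/mol.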